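`C[C:6]#[N+:4][CH-:7]/[CH:2]=[C:10](/c1ncco1)[CH3:5]`

One methyl group, C5, sits on C10, which also carries an oxazole ring. C10 is double-bonded to C2, and C2 is joined to C7, the carbon with the formal negative charge. C7 is joined to N4, the nitrogen with the formal positive charge, and N4 is triple-bonded to C6, which bears the other methyl group. C6 holds no hydrogen in the reactant. C5 holds three, one of them named H5. C2 and C7 each bear one hydrogen, and neither of them gains or loses a hydrogen in the step.

The step as drawn is `C[C:6]#[N+:4][CH-:7]/[CH:2]=[C:10](/c1ncco1)[CH3:5]>>C/[CH:6]=[N:4]/[CH:7]=[CH:2]\[C:10](c1ncco1)=[CH2:5]`. The step drawn here, read from left to right, is a [1,6] shift of hydrogen from a methyl group, cis to the dipole on the far carbon of the vinyl group, to the nitrile carbon of a C-vinyl nitrile ylide, giving a 2-azatriene. Reading the chain from C5 through C10, C2, C7 and N4 to C6 gives six atoms, so H5 moves between the two ends of that chain. H5-C6 forms and H5-C5 breaks. Along the chain, C5-C10 rises to a double bond, C10-C2 drops to a single bond, C2-C7 rises to a double bond and N4-C6 drops from a triple to a double bond. C5 becomes a methylene end, the oxazole ring stands unchanged on C10, and the drawn product carries no formal charges.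

Two conventions apply from here on. What follows is electronic energy at B3LYP-D3(BJ)/def2-SVP in the gas phase, with each barrier counted from the minimum at the reactant end of the path, wherever nothing else is named. Bond orders are Wiberg bond orders in the IAO basis and charges are IAO charges. The path has a single stage. The atom to watch is H5: at 3% of the stretch of the path in which the bonds change, the electronic energy at B3LYP-D3(BJ)/def2-SVP in the gas phase is 5.6 kcal/mol above the minimum at the reactant end of the path, with H5-C6 at 2.10 Å (bond order 0.05), H5-C5 at 1.11 Å (0.90).

How high is the barrier to moving H5 from C5 to C6? The climb comes out as a barrier of 12.3 kcal/mol at B3LYP-D3(BJ)/def2-SVP in the gas phase, in electronic energy, above the minimum at the reactant end of the path. Beside it stands a barrier of 13.7 kcal/mol at ωB97M-V/def2-TZVP//B3LYP-D3(BJ)/def2-SVP in the gas phase, in electronic energy, above the minimum at the reactant end of the path.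

Where does the transition state lie? The transition state is reached at 58% of the stretch of the path in which the bonds change. How is that point placed once the bonds at H5 are the measure? Early or late is judged here by the bond orders: on average the two forming and breaking bonds have come 44% of their way at the transition state (early under 40%, late over 60%), which makes it central; the place on the way, in per cent of the stretch, is a second measure. The bonds to look at there are H5-C6 and H5-C5: at 58% of the stretch of the path in which the bonds change, the electronic energy at B3LYP-D3(BJ)/def2-SVP in the gas phase is 12.3 kcal/mol above the minimum at the reactant end of the path, with H5-C6 at 1.41 Å (bond order 0.40), H5-C5 at 1.30 Å (0.53).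

From the point at 58% of that stretch the energy has 24.9 kcal/mol yet to fall to the minimum at the product end of the path. The calculation gives a reaction energy of -12.6 kcal/mol at B3LYP-D3(BJ)/def2-SVP in the gas phase, in electronic energy, between the minima at the two ends of the path. B3LYP-D3(BJ)/def2-SVP puts this step's reaction energy too high: on the same geometries ωB97M-V/def2-TZVP gives -20.5 kcal/mol.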